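`COc1ccccc1[C:5]#[N+:4][N-:7][C:2](OC)=[CH2:9]`

We have one bond to make, C5-C9, and the drawing asks us to break none: `COc1ccccc1[C:5]#[N+:4][N-:7][C:2](OC)=[CH2:9]>>COc1ccccc1[C:5]1=[N:4][N:7]=[C:2](OC)[CH2:9]1`. Let us read the left side. C5 carries the aryl ring with its ortho methoxy group, and it is joined to N4 by a triple bond. N4 bears the positive charge, and N7, next along the chain, bears the negative one. N7 is bonded to C2, which carries a methoxy group and a double bond to the methylene carbon C9. The chain runs C5, N4, N7, C2, C9, and C5-C9 joins its two ends. The product as drawn holds a five-membered ring of three carbons and two nitrogens.

On the right side the formal charges are gone. C2-C9 drops to a single bond, N7-C2 rises to a double bond, and C5-N4 is drawn double where it was triple. C9 keeps its two hydrogens on both sides of the arrow. No bond of the aryl ring or of the two methoxy groups is touched in the drawing.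

The step drawn here, read from left to right, is a 1,5-electrocyclisation of an N-vinyl nitrile imine.

We fix our terms, and then we walk the path. The bond orders are of Wiberg's kind, in the IAO basis. The level is B3LYP-D3(BJ)/def2-SVP in the gas phase, the energies are given in electronic energy and a barrier is counted from the minimum at the reactant end of the path, unless something else is named.

We start with the two chain ends, C5 and C9. 4% into the stretch of the path in which the bonds change, the electronic energy at B3LYP-D3(BJ)/def2-SVP in the gas phase stands at 10.7 kcal/mol above the minimum at the reactant end of the path; C5-C9 is 2.77 Å long (bond order 0.12).

Now we turn to the shape of the whole profile. The path has a single stage. Where does the transition state lie? The transition state comes at 33% of the stretch of the path in which the bonds change. Judged by how far the bond change has come at the transition state, 25% (under 40% early, over 60% late), the transition state is early; the per cent of the stretch says where it lies on the way, which is another measure.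

How high is the barrier? The calculation gives a 14.4 kcal/mol barrier above the minimum at the reactant end of the path, in electronic energy at B3LYP-D3(BJ)/def2-SVP in the gas phase. Beside it stands an 11.0 kcal/mol barrier above the minimum at the reactant end of the path, in electronic energy at ωB97M-V/def2-TZVP//B3LYP-D3(BJ)/def2-SVP in the gas phase.

Past the transition state we come back to the chain ends. How far along the stretch does C5-C9 reach the midpoint of its change? C5-C9 has made half of its change by 52% of the stretch of the path in which the bonds change. We look once more at C5-C9. 51% into the stretch of the path in which the bonds change, the electronic energy at B3LYP-D3(BJ)/def2-SVP in the gas phase stands at 10.8 kcal/mol above the minimum at the reactant end of the path; C5-C9 is 2.21 Å long (bond order 0.53).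

From the point at 51% of that stretch the energy has 55.2 kcal/mol yet to fall to the minimum at the product end of the path. The step comes out with a -44.4 kcal/mol reaction energy between the minima at the two ends of the path, in electronic energy at B3LYP-D3(BJ)/def2-SVP in the gas phase. With the geometries unchanged, a better level, ωB97M-V/def2-TZVP, gives this step a reaction energy of -55.0 kcal/mol.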